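Look first at the metal, and you will find all you need in this drawing: `[Au+:2]<-1(<-[C:3]2N(c3c(C(C)C)cccc3C(C)C)C=CN2c2c(C(C)C)cccc2C(C)C)<-[C:6](#[CH:4]1)CN[C:1](=[O:5])[C@@H]1c2c(SCC1)cc(Cl)c(Cl)c2>>[Au:2](<-[C:3]1N(c2c(C(C)C)cccc2C(C)C)C=CN1c1c(cccc1C(C)C)C(C)C)/[CH:4]=[C:6]1\C[NH+]=[C:1]([O:5]1)[C@H]1CCSc2cc(Cl)c(cc12)Cl`. What sits on Au2? In the starting complex Au2 carries a bis(diisopropylphenyl) imidazolylidene carbene. Its other partner is the terminal alkyne C4-C6, held side-on, and C4 carries a hydrogen. Follow C6 through a methylene group to a nitrogen, and you reach the amide carbon C1, which holds O5 and a dichlorinated thiochroman ring system. The step is the closure of a five-membered ring by an amide oxygen on a gold-bound alkyne. In the drawing C6-O5 forms while Au2-C6 breaks. Geometries and energies were taken from OrbMol v2 (a neural network potential). The complex bears a single positive charge in all, and no counterion was included.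

The forecaster saw the drawing, the kind of step, the method and a note on the starting form, and no number. The forecaster took the aryl walls of the carbene to lie far from the reacting carbon, adding little cost, and saw their main role in donation that tempered the metal and left the alkyne activated but not extreme. It noted that the usual amide geometry already put O5 on the side of the methylene link, with no costly rotation needed. It pictured a five-membered exo attack at C6, opposite gold, while gold slipped toward C4. The forecaster judged the amide oxygen a good nucleophile, helped by the nitrogen, and reasoned that charge simply passed from the metal fragment to the forming ring, with no penalty for separating it. Some attraction between carbonyl and cation in the resting minimum was thought to add a little to the barrier, yet the climb still looked low. The saddle point was placed early to middling, with C6-O5 still well above a single bond and Au2-C6 stretched as gold slid toward a sigma bond at C4.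

Now turn to the calculation. How far has the new bond come? C6-O5 is 1.97 Å in the transition state and 1.48 Å in the second minimum. The guess of 2.03 Å for C6-O5 in the transition structure came out 0.06 Å too long. And what becomes of the old hold on C6? Au2-C6 comes to 2.65 Å in the transition state, against 2.27 Å in the first minimum and 2.87 Å in the second minimum. The guess for Au2-C6 in the transition state, 2.60 Å, came out 0.05 Å too short. At the transition state Au2-C4 reads 2.11 Å; it is 2.21 Å in the first minimum and 2.05 Å in the second minimum. In the first minimum C4-C6 is 1.22 Å, at the transition state 1.26 Å, in the second minimum 1.31 Å. O5-C1 moves from 1.22 Å through 1.25 Å in the transition state to 1.29 Å. The angle Au2-C4-C6 runs from 77° in the first minimum to 101° at the transition state and to 115° in the second minimum. The angle C3-Au2-C4 passes from 170° at the saddle point to 164° in the second minimum.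

What does the step cost you? OrbMol v2 was fitted to ωB97M-V/def2-TZVPD, and a small network trained at this level on like steps corrected its electronic energies. The electronic energies hold no zero-point energy. Gas-phase electronic energy is meant, measured from the starting minimum, if nothing else is said. The step demands a barrier that comes to 10.4 kcal/mol in electronic energy. A single initial conformer stands behind the barrier. The guess of 10.0 kcal/mol for the barrier in electronic energy turned out 0.4 kcal/mol too low. The end lies at 0.7 kcal/mol in electronic energy against the start, which counts as level. The thermal terms stem from the uncorrected potential. The same climb takes a barrier that comes to 10.8 kcal/mol in free energy (298 K, one atmosphere, Grimme's treatment of low modes). The free energy of the step at 298 K comes to 2.9 kcal/mol. The earlier and later steps of the cycle were not calculated.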